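`C[C-:14]=[N+:10]=[CH:7][N:15]=[C:9]=N>>[H]/N=[C:9]1/[C:14](C)=[N:10][CH:7]=[N:15]1` is the first reaction. `C[C:6](=[C:5](\N)[OH:11])/[CH:4]=[CH:1]/C>>C/[C:6]([C:5](N)=[O:11])=[CH:4]/[CH2:1]C` is the second reaction. When the ring closure of the open-chain carbodiimide and the hydrogen shift of the amino enol are each traced from electronic energy to free energy, does the gap between their two barriers last?

Trust nothing yet that cannot be counted off the drawings, and start with the chain on the left of the first arrow. A methyl group stands on C14, the carbon with the formal negative charge. C14 is doubly bonded to N10, the nitrogen with the formal positive charge, and N10 is doubly bonded to C7, a carbon that bears one hydrogen. C7 holds a single bond to N15. From N15 a double bond runs to C9, and C9 has a second double bond to an outer nitrogen that bears one hydrogen. The chain therefore ends in a carbodiimide unit, with C9 between two nitrogens, while its other end holds the two formal charges on neighbouring atoms. Those charges cancel, so the molecule is neutral overall. That makes seven heavy atoms: five in the chain from C14 to C9, plus the methyl carbon and the outer nitrogen.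

Now read the arrow itself, and check each claim. C9-C14 forms, and it is the one new bond of the reaction: it joins the carbon of the carbodiimide unit to the carbon at the other end of the chain. That closes a ring of five atoms, made up of C9, C14, N10, C7 and N15. Three further bonds are redrawn along the way. C9-N15 drops to a single bond, C7-N15 rises to a double bond, and C7-N10 drops to a single bond. The double bond between C14 and N10 stands on both sides of the arrow, and both formal charges are gone from the right-hand side. C9 keeps its double bond to the outer nitrogen, which now lies outside the ring as an imine with its hydrogen in place. The hydrogens stay put, and the count settles it: three on the methyl group, one on C7, one on the outer nitrogen, five bonds to hydrogen on the left and the same five on the right. What is new at the end is a ring and a drawing with no formal charge at all.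

The second reactant is a different sort of molecule, and it deserves the same audit. C5 bears an amino group and a hydroxyl group, whose oxygen is O11 and whose hydrogen is H11. C5 is doubly bonded to C6, and C6 carries a methyl group and a single bond to C4. C4 is doubly bonded to C1, and C1 bears the other methyl group, with one hydrogen each on C4 and C1. That makes a diene with its two double bonds one single bond apart, and an enol at one end of it, the enol carbon also holding the amino group. Eight heavy atoms stand here, with no formal charge anywhere. Bonds to hydrogen number eleven: six on the methyl groups, two on the amino nitrogen, one on O11, one on C4 and one on C1.

Here the arrow moves an atom rather than closing a ring. O11-H11 breaks and C1-H11 forms, so H11 leaves the oxygen at one end of the diene and arrives on the carbon at the other end. At the saddle point the reacting atoms form a ring of six atoms: H11, O11, C5, C6, C4 and C1. Four bonds among the heavy atoms are redrawn in the same step. C5-O11 rises to a double bond, C5-C6 drops to a single bond, C6-C4 rises to a double bond, and C1-C4 drops to a single bond. Check the product atom by atom. C5 now holds O11 as a carbonyl oxygen and still bears the amino group: an amide. C6 keeps its methyl group and carries the one remaining carbon-carbon double bond, to C4. C1 has two hydrogens and, with its methyl group, makes up an ethyl group on C4. The hydroxyl group is gone, the amide is new, and the drawing has no ring on either side of the arrow.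

Now lay the two drawings side by side. Each change runs along a path of five heavy atoms, and in each, single and double bonds are redrawn along that path. The differences are easy to tally. The first reaction redraws four bonds and the second six. The first reaction links two heavy atoms and ends in a ring; the second reaction leaves every heavy atom with the neighbours it started with and ends as an open chain. The first reactant holds three nitrogens and no oxygen, the second one nitrogen and one oxygen. The first carries formal charges on its left-hand side, the second carries none. Checked against the arrows, in the second reaction a hydrogen is among the atoms whose bonds form or break, in the first reaction none is; both start from one molecule and end as one; the two are paired because their electronic barriers lie within 5.0 kcal/mol, their heavy atoms within three, they share no molecule and are not of one class.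

The level is ωB97M-V/def2-TZVP on geometries from B3LYP-D3(BJ)/def2-SVP in the gas phase throughout; each barrier is counted from the minimum at the reactant end of the path. Zero-point and thermal terms come from a frequency calculation at B3LYP-D3(BJ)/def2-SVP, at 298.15 K.

From electronic energy to free energy, the first reaction's barrier in kcal/mol reads 12.7 (electronic energy), 12.3 (zero-point energy added), 11.6 (enthalpy), 13.5 (free energy, harmonic, 1 atm), 13.2 (free energy, low modes after Grimme, 1 M).

For the second reaction, in kcal/mol: 15.7 in electronic energy, 12.4 with zero-point energy, 12.1 as an enthalpy, 12.9 as a free energy (harmonic, 1 atm), 12.9 as a free energy (low modes after Grimme, 1 M).

Each drawing has one molecule to the left of its arrow and one to the right. Moving the standard state from 1 atm to 1 M leaves both free-energy barriers as they are: in each reaction one species goes in and one saddle point comes out. Apart from the standard state, the last step moves the first reaction's barrier by -0.3 and the second's by 0.0 kcal/mol: the low modes' treatment after Grimme.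

In electronic energy the second reaction's barrier is the higher by 3.0 kcal/mol; in free energy (low modes after Grimme, 1 M) the two lie within 1.0 kcal/mol of each other: the gap has closed to within that mark. Zero-point energy changes the first reaction's barrier less the second's by +2.9, the step to enthalpy by -0.4, the step to free energy by +1.1 and the last step by -0.3 kcal/mol: +3.3 kcal/mol in all, from -3.0 kcal/mol in electronic energy to +0.3 kcal/mol in free energy (low modes after Grimme, 1 M); a plus raises the first reaction's barrier against the second's. The largest of the four parts is that of zero-point energy; that step leads in 74 of every 100 pairs of this kind (a hydrogen at the changing bonds in one reaction alone; both from one molecule to one) drawn as this one is, computed alike, in which one step leads at all. Adding zero-point energy moves the second reaction's barrier by -3.3 and the first reaction's by -0.4 kcal/mol: the second reaction's step is the lower by 2.9 kcal/mol.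

O11-H11 is the bond that breaks in the second reaction, and it sits in the hydroxyl group on C5, at the end of the diene that bears the amino group. The first reaction has five modes above 2,500 cm-1 in the reactant and five at the saddle point; the second has eleven and ten; in both the first count equals the number of bonds to hydrogen atoms; in the second reaction one bond to hydrogen breaks, O11-H11, and one such mode is missing at the saddle point; in the first reaction none breaks and none is missing. Split between the bonds to hydrogen and everything else, the first reaction's zero-point step has -0.2 from the modes above 2,500 cm-1 and -0.2 kcal/mol from all other modes together, the second's -5.3 and +2.0 kcal/mol: the part of the modes above 2,500 cm-1 is the lower in the second reaction, by 5.1 kcal/mol. In this pair of ring closure and hydrogen shift, as in 79 of 100 pairs of this kind, the reaction with a hydrogen among the atoms whose bonds form or break has the lower zero-point step; this share is counted over all pairs of the kind, and asks only which zero-point step is the lower. Stretches of bonds to hydrogen make up the modes above 2,500 cm-1; the second reaction's saddle point has one such stretch fewer than the reactant, that of the bond to hydrogen that breaks, and that stretch's zero-point energy comes off the barrier; of the 5.1 kcal/mol that the modes above 2,500 cm-1 put between the two zero-point steps, all other modes together take back 2.2 kcal/mol.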